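Question: how does the vinylic carbon-hydrogen bond of `C=[CH:1]C` add across the nitrogen-carbon double bond of `CC(O)(O)[N:4]=[C:5]=O` to give `C=C(C)C(=O)NC(C)(O)O`, and how close did a forecast made from the structures alone come to the calculation?

The forecaster could see the drawn structures, the list of bonds that change, and the method that was to be used. It could see no energy, no length and no bond order. The drawings say this much. C1 is the inner carbon of the alkene and bears a methyl group and H1. C5 is the central carbon of the isocyanate group, between N4 and an oxygen. N4 is joined to a carbon that bears a methyl group and two hydroxyl groups. C5-C1 forms, N4-H1 forms, and C1-H1 breaks. N4-C5 drops to a single bond. The reacting atoms form a ring of four atoms at the transition state. For the names used below, partner A is `C=[CH:1]C`, which bears C1 and H1, and partner B is `CC(O)(O)[N:4]=[C:5]=O`, which bears N4 and C5.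

The forecaster reasoned that a hydrogen transfer in so small a ring should be costly. It thought that the hydrogen would be forced into a cramped bridge, and that the vinylic bond to be cut should be a strong one. It expected some help from a nucleophilic C1 meeting an electrophilic C5, so that the new carbon-carbon bond would begin with polar character. The forecaster judged that the two hydroxyl groups near N4 would make the nitrogen a weaker acceptor of the hydrogen, which it thought would offset that help. From this the forecaster inferred a barrier of the kind it assumed for insertions of carbon-hydrogen bonds into cumulenes. The forecaster argued that a release of energy should pull the saddle point toward the reactants, but it reasoned that the heavy-atom bond would have to develop for the hydrogen to move. Its guess for the position was therefore central. It expected C5-C1 to be still long at the saddle point and N4-H1 to be already rather short.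

Now the calculation, beginning with geometry. The optimised saddle point has C5-C1 measuring 1.68 Å at the transition state, against C5-C1 measuring 1.50 Å at the product end of the path. The blind forecast of 2.15 Å for C5-C1 at the transition state was 0.47 Å too long. The hydrogen is found with N4-H1 measuring 1.61 Å and C1-H1 measuring 1.24 Å. On the nitrogen side, the forecast of 1.35 Å for N4-H1 was 0.26 Å too short.

How far have the bonds come? A convention: by bond order is meant the Wiberg bond order in the IAO basis, by charge the IAO charge. On that scale C5-C1 stands at 67% of its change in bond order at the transition state, while N4-H1 stands at 23% of its change in bond order. C1-H1 stands at 46% of its change in bond order. Over the set, the three forming and breaking bonds have made 45% of their change in bond order on average. As to the place of the saddle point, the blind forecast that the transition state would be central holds: the saddle point is central. The electron count is also shifted, for partner A has given up 0.39 e of charge at the transition state.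

The energy remains. Its convention: unless something else is named, an energy here is an electronic energy at B3LYP-D3(BJ)/def2-SVP in the gas phase, and a barrier is counted from the separated molecules. Split into its parts, the 28.0 kcal/mol of electronic energy to distort partner A, the 46.7 kcal/mol of electronic energy to distort partner B and the electronic interaction energy of -19.8 kcal/mol between them add up to the barrier of 54.9 kcal/mol in electronic energy above the separated molecules at B3LYP-D3(BJ)/def2-SVP in the gas phase. For the height of the climb, the blind forecast of 52.0 kcal/mol for the barrier in electronic energy above the separated molecules at B3LYP-D3(BJ)/def2-SVP in the gas phase was 2.9 kcal/mol too low.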